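`COC[N:4]=[N+:8]=[N-:9].CCO[CH:3]=[C:1](C)C`

Five atoms make up the ring in which the bonds change: N4, N8 and N9 on one partner, C3 and C1 on the other. The reaction as drawn is `COC[N:4]=[N+:8]=[N-:9].CCO[CH:3]=[C:1](C)C>>CCO[C@H:3]1[N:4](COC)[N:8]=[N:9][C:1]1(C)C`. As drawn, from left to right, this step is a 1,3-dipolar cycloaddition of an azide to an alkene.

Reading from the left, `COC[N:4]=[N+:8]=[N-:9]` carries its methoxymethyl group on N4, and the chain runs on from N4 through N8 to the terminal N9, with a formal plus charge on N8 and a formal minus charge on N9. In `CCO[CH:3]=[C:1](C)C` the two carbons of the double bond differ: C3 bears the ethoxy group and a hydrogen, and C1 bears two methyl groups. The drawn ring of `CCO[C@H:3]1[N:4](COC)[N:8]=[N:9][C:1]1(C)C` has five members, with a double bond drawn between N8 and N9. N4-C3 is a new bond, joining the nitrogen that holds the methoxymethyl group to the carbon that holds the ethoxy group. N9-C1 is the other new bond, joining the terminal nitrogen to the carbon with the two methyl groups. C3-C1 drops to a single bond, and so does N4-N8. The drawing leaves open how these changes are spaced along the path and how high the path climbs.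

Two conventions apply to what comes next. Unless something else is named, an energy here is an electronic energy at B3LYP-D3(BJ)/def2-SVP in the gas phase and a barrier is counted from the complex of the two partners. Further, bond orders are Wiberg bond orders in the IAO basis and charges are IAO charges.

From here the ring atoms are followed along the path from the reactant end. Where does the transition state lie? The transition state lies at 38% of the stretch of the path in which the bonds change. At that saddle point the two distances to read are N4-C3 and N9-C1: at 38% of the stretch of the path in which the bonds change, the electronic energy at B3LYP-D3(BJ)/def2-SVP in the gas phase is 19.5 kcal/mol above the complex of the two partners, with N4-C3 at 2.29 Å (bond order 0.26), N9-C1 at 2.02 Å (0.41). The height of this saddle point is the barrier of the step, and the calculation gives a barrier of 19.5 kcal/mol above the complex of the two partners, in electronic energy at B3LYP-D3(BJ)/def2-SVP in the gas phase. Right beside it stands a barrier of 24.3 kcal/mol above the complex of the two partners, in electronic energy at ωB97M-V/def2-TZVP//B3LYP-D3(BJ)/def2-SVP in the gas phase.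

The path runs in one stage. How far have the two forming bonds come at the transition state? Early or late is judged here by the bond orders: on average the two forming bonds have come 35% of their way at the transition state (early under 40%, late over 60%), which makes it early; the place on the way, in per cent of the stretch, is a second measure. Which of N4-C3 and N9-C1 has come further there? At the transition state, N4-C3 is less advanced than N9-C1. Do the two bonds change together or one after the other? Along the path N4-C3 lags behind N9-C1. Bond by bond, N9-C1 is half changed at 42% of the stretch of the path in which the bonds change, and N4-C3 is half changed at 62% of that stretch.

The atoms to look at next are again N4, C3, N9 and C1: at 99% of the stretch of the path in which the bonds change, the electronic energy at B3LYP-D3(BJ)/def2-SVP in the gas phase is 10.6 kcal/mol below the complex of the two partners, with N4-C3 at 1.59 Å (bond order 0.88), N9-C1 at 1.49 Å (0.95). The path goes on beyond the point at 99% of that stretch: the energy there is still 11.2 kcal/mol above the minimum at the product end of the path. The calculation finds a reaction energy that comes to -21.8 kcal/mol between the minima at the two ends of the path, in electronic energy at B3LYP-D3(BJ)/def2-SVP in the gas phase.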